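The propyl member is drawn as `CCCC1([S@H+:6][SiH2-:5])CC1>>CCCC1([S:6][SiH3:5])CC1`, and the tert-butyl member as `CC(C)(C)C1([S@@H+:6][SiH2-:5])CC1>>CC(C)(C)C1([S:6][SiH3:5])CC1`.

The pair shown is made of two reactions of a single class: each time, from left to right as drawn, a shift of a hydrogen from sulfur to silicon in the Lewis adduct of a silylene with a single thiol molecule, the second half of the insertion into the S-H bond, computed in the gas phase.

The propyl member and the tert-butyl member differ at one place only: the propyl group of the former stands where the latter has a tert-butyl group, on one carbon of a three-membered ring. On the left-hand side of each reaction, S6 carries a positive formal charge and bears H6, while Si5, bonded to S6, carries a negative formal charge and two hydrogens. The right-hand side is a neutral molecule, with three hydrogens on Si5, H6 among them, and none on S6. In both reactions the right-hand side has the new Si5-H6 bond, and the S6-H6 bond is lost. The ring carbon bearing the changed group is bonded directly to S6, on both sides of each reaction. The group therefore sits next to S6 by way of that carbon, two bonds from S6 and three from Si5.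

A difference of 1.0 kcal/mol or less is too close to call; above that, the lower reaction energy is the more negative or less positive one; the same structures, those optimised at B3LYP-D3(BJ)/def2-SVP, are used at both levels; for both members the reaction energy is taken between the reactant and the product, each at its lowest located minimum, right-hand side less left-hand side; neither the kind of energy nor the medium changes: each number is an electronic reaction energy in the gas phase.

The propyl member's reaction energy at B3LYP-D3(BJ)/def2-SVP amounts to -43.6 kcal/mol, the tert-butyl member's to -42.0 kcal/mol; the difference comes to 1.6 kcal/mol, and the lower value belongs to the propyl member.

The reaction energies at B3LYP-D3(BJ)/def2-TZVP are -43.5 kcal/mol (the propyl member) and -42.2 kcal/mol (the tert-butyl member): a difference of 1.3 kcal/mol, and the propyl member lies lower.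

The tert-butyl member's reaction energy less the propyl member's equals the energy of an exchange on paper, in which the tert-butyl member's reaction runs forwards and the propyl member's backwards.

Putting B3LYP-D3(BJ)/def2-TZVP in place of B3LYP-D3(BJ)/def2-SVP shifts the propyl member's reaction energy by +0.1 kcal/mol and the tert-butyl member's by -0.2 kcal/mol; with its sign, the difference is +1.6 kcal/mol before and +1.3 kcal/mol after the change, 0.3 kcal/mol apart.

For 123 counted pairs from 117 reactions of the class, a pair's difference changes by a median of 0.2 kcal/mol, against 0.2 kcal/mol for a reaction energy alone, both as sizes; in eight pairs out of ten the change is 0.5 kcal/mol or less; a lower member can be named at B3LYP-D3(BJ)/def2-SVP in 60 pairs: at B3LYP-D3(BJ)/def2-TZVP the same member is lower in 50, the other in none, and the call is too close in 10; this pair is one of the pairs counted for the class.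

On a further pair from this class, the difference at B3LYP-D3(BJ)/def2-SVP serves as the estimate at B3LYP-D3(BJ)/def2-TZVP, to within 0.5 kcal/mol eight times out of ten; of the 60 ranked pairs the ranking survives in 50; in this class one reaction energy alone shifts no more than a difference changes: 0.2 kcal/mol against 0.2 kcal/mol in the median; the counts compare one setting with the other and give no verdict on either level.

This pair: a change of 0.3 kcal/mol in the difference, within the 0.5 kcal/mol that covers eight pairs in ten; and the propyl member keeps the lower reaction energy from B3LYP-D3(BJ)/def2-SVP to B3LYP-D3(BJ)/def2-TZVP.

How often such an estimate holds was counted on some computed cases of the class; for further cases it may hold less often.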